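Notes to self on a hydroxyl shift in a cyano alkyne. What the forecaster could see: the two drawn structures, the list of bonds that change, and the question asked. What it could not see: any length, bond order, charge or energy from the calculation.

The structures, `N#C[C:6]#[C:5][CH2:8][OH:2]>>N#C[C:6](=[C:5]=[CH2:8])[OH:2]`. In the reactant `N#C[C:6]#[C:5][CH2:8][OH:2]` the hydroxyl oxygen O2 sits on the methylene carbon C8, and C8 is bonded to C5, one end of the triple bond. The other end, C6, carries the cyano group. In the product `[CH2:8]=[C:5]=[C:6]([OH:2])C#N` O2 sits on C6. Between the two pictures O2-C6 forms and O2-C8 breaks. C5-C6 drops to a double bond and C8-C5 rises to a double bond, so C5 is the middle carbon of an allene. The reacting atoms O2, C8, C5 and C6 make a ring of four at the saddle point.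

Now the forecast. The forecaster reasoned that a shift of oxygen over three atoms would have to go by a tight four-membered arrangement. It reasoned that orbital overlap at the migrating oxygen would be poor there, so it expected a barrier above what ordinary thermal reactions show. The forecaster thought the cyano group would make C6 readier to take the oxygen lone pair, a mistake since that group makes the far carbon C5 the electrophilic end of the alkyne, and on that mistaken premise it thought the group should take something off the barrier. On geometry, the forecaster pictured both carbon-oxygen contacts as partial and close to each other in length. It expected the breaking bond to be the shorter of the two, because it thought the oxygen would have moved only in part. The forecaster concluded that the transition state would be roughly symmetric, hence central.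

The energies at B97-D3/def2-mSVP are electronic energies in the gas phase, each side as the set optimised it: the energies and the saddle point come from the data set of Grambow, Pattanaik and Green, which checked that the motion of the imaginary mode fits the bonds that change and reports no path followed down from the saddle point. Ours, at B3LYP-D3(BJ)/def2-SVP on the set's geometries, are the bond orders (Wiberg, IAO basis), the IAO charges and any energy named at that level.

Geometry of the four-membered ring comes next. For reference, the calculation gives an O2-C8 distance of 1.42 Å in the reactant and an O2-C6 distance of 1.38 Å in the product. At the saddle point it gives 1.75 Å for O2-C6 and 1.81 Å for O2-C8 at the transition state. The guess that the breaking bond would be the shorter of the two at the saddle point does not hold. The bond orders there are an O2-C6 bond order of 0.59 and an O2-C8 bond order of 0.58. The carbon chain shows a C5-C6 bond order of 1.92 and a C8-C5 bond order of 1.26. On how much each oxygen bond has changed: O2-C6 has made 56% of its change in bond order, and O2-C8 has made 42% of its change in bond order. As an average, the two forming and breaking bonds have made 49% of their change in bond order on average. The calculation also gives a synchronicity of 0.86 at the transition state.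

Charges on the oxygen: the calculation gives -0.51 e on O2 in the reactant and -0.47 e on O2 at the transition state. For the receiving carbon it gives -0.08 e on C6 in the reactant and 0.07 e on C6 at the transition state.

Then the energies. The calculation gives a barrier above the reactant that comes to 63.9 kcal/mol. Between the two sides it gives a -2.0 kcal/mol reaction energy. For the way back it gives a 66.0 kcal/mol reverse barrier above the product.

Verdicts, item by item. On the forming bond: the blind forecast of 2.05 Å for O2-C6 at the transition state is 0.30 Å longer than the calculated value. On the breaking bond: the forecast of 1.95 Å for O2-C8 is 0.14 Å longer than the calculated value and counts as a hit. On the position of the saddle point: the blind forecast that the transition state would be central holds: the saddle point is central. On the height: the blind forecast of 58.0 kcal/mol for the barrier lies 5.9 kcal/mol under the calculated value.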